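`CC(C)Cc1cc[c:1](-[c:3]2[n:2][o:5][c:8](=O)[o:7]2)cn1>>CC(C)Cc1cc[c:1]([N:2]=[C:3]=[O:7])cn1.O=[C:8]=[O:5]`

`O=[c:8]1[o:5][n:2][c:3](-[c:1]2ccc(-c3ncco3)nc2)[o:7]1>>O=[C:8]=[O:5].c1coc(-c2cc[c:1]([N:2]=[C:3]=[O:7])cn2)n1`

The pair shown is made of two reactions of a single class: from left to right as drawn, a loss of carbon dioxide from a dioxazolone to an isocyanate (the Lossen type) each time.

The isobutyl member and the oxazol-2-yl member carry the same five-membered ring on the left-hand side: C3, N2, O5, C8 and O7 in a closed loop, with a carbonyl oxygen on C8 and with C3 joined to C1 of a pyridine ring. On the right-hand side of each stand two molecules: a pyridine with an isocyanate on C1, and carbon dioxide. In both members one new bond appears: C1-N2 forms, which puts the nitrogen on the pyridine carbon where C3 stood on the left-hand side. Three bonds are gone: C1-C3 breaks, N2-O5 breaks and C8-O7 breaks. C3-O7 rises to a double bond in the isocyanate, and O5-C8 rises to a double bond in carbon dioxide.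

The one group that is changed stands on the pyridine ring. The isobutyl member has an isobutyl group there, joined through its methylene carbon, where the oxazol-2-yl member has an oxazole ring, joined through the carbon between its nitrogen and its oxygen. The pyridine carbon that bears this group is next to the ring nitrogen and opposite C1. The group is on none of the atoms whose bonds change and next to none of them. On the right-hand side it stands in the same place, across the ring from C1, which now bears N2, and carbon dioxide has no part of it.

Either member's reaction energy is a difference between the separate, relaxed molecules of the two sides: right-hand side less left-hand side; the four reaction energies are electronic energies, computed at B3LYP-D3(BJ)/def2-SVP; reaction energies are ranked with their signs, the more negative being the lower, and not ranked at 1.0 kcal/mol or less apart; reactants and products keep their gas-phase structures, and the solvent model is applied to these in a single-point calculation.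

Taken in the gas phase, the reaction energy is -40.9 kcal/mol in the isobutyl member's case and -42.0 kcal/mol in the oxazol-2-yl member's: the oxazol-2-yl member is lower in reaction energy by 1.1 kcal/mol.

In a conductor-like polarizable continuum model of toluene the isobutyl member shows a reaction energy of -40.5 kcal/mol, the oxazol-2-yl member one of -41.7 kcal/mol; the two differ by 1.2 kcal/mol, with the oxazol-2-yl member the lower.

On paper, the oxazol-2-yl member's reaction forwards and the isobutyl member's backwards add up to an exchange, whose energy is the oxazol-2-yl member's reaction energy less the isobutyl member's.

On going from the gas phase to the conductor-like model of toluene the reaction energy of the isobutyl member shifts by +0.4 kcal/mol, the one of the oxazol-2-yl member by +0.3 kcal/mol: the difference goes from -1.1 kcal/mol to -1.2 kcal/mol, a change of 0.1 kcal/mol.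

For this class the count runs over 269 pairs, which draw on 190 reactions: a pair's difference changes by a median of 0.1 kcal/mol, against 0.6 kcal/mol for a reaction energy alone, both as sizes; in eight pairs out of ten the change is 0.3 kcal/mol or less; 104 pairs can be ranked in the gas phase, and in the conductor-like model of toluene the ranking is unchanged in 100, reversed in none and lost, as too close, in 4; this pair is part of that count.

Given a further pair from this class, take the difference as it stands in the gas phase and use that value in the conductor-like model of toluene: eight pairs out of ten stay within 0.3 kcal/mol; the lower member stays the lower in 100 of 104 pairs that can be ranked; for a single reaction energy the median shift is 0.6 kcal/mol, two times the difference's 0.1 kcal/mol or more; the accuracy of the continuum model is not what these counts test.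

Carried over unchanged, this pair's difference would be off by 0.1 kcal/mol, within the 0.3 kcal/mol allowed; in the gas phase as in the conductor-like model of toluene, the lower reaction energy belongs to the oxazol-2-yl member.

How often such an estimate holds was counted on some computed cases of the class; for further cases it may hold less often.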